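`[H]/N=C(N)\[C:1](C)=[CH:7]\[NH:5]N=C`

What happens to the atoms in this step, and how far is its barrier corrected?

Let us begin with the ring in which the bonds change: at the saddle point the reacting atoms C1, C7 and N5 form a ring of three atoms. The step as drawn is `[H]/N=C(N)\[C:1](C)=[CH:7]\[NH:5]N=C>>[H]/N=C(/N)[C@:1]1(C)[CH-:7][N@@H+:5]1N=C`. What changes in this step is this: a carbon-nitrogen bond forms and a carbon-carbon double bond becomes a single bond; the class of this step holds steps that start from one molecule, taken from a public data set and computed anew, that share one pattern of such changes with it. In the steps of one class the same bonds change and the same ones share an atom; the members have at most 10 non-hydrogen atoms.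

Now let us read the drawing patiently, one atom at a time. The reactant is a single open-chain, uncharged molecule that holds the double bond C1-C7. C1 carries a methyl group and an amidine group, whose carbon bears an amino group and an imine nitrogen with its hydrogen. C7 carries one hydrogen and N5. N5 carries a hydrogen of its own and a second nitrogen, and that nitrogen is double-bonded to a methylene end. N5 and C1 are both neighbours of C7, so a bond between them closes a ring. In this step the new bond N5-C1 forms, and C1-C7 drops to a single bond. The product holds a three-membered ring of C1, C7 and N5. N5 now bears a positive formal charge, C7 a negative one, and C1 has four neighbours, none of them hydrogen.

Both barriers count from the minimum at the reactant end of the path, at B3LYP-D3(BJ)/def2-SVP in the gas phase, with geometries and harmonic frequencies of that level; in this class one molecule passes through the saddle point. To the electronic barrier is added the change in zero-point energy, the energy that a molecule's vibrations keep even at absolute zero. This step's barrier is 80.2 kcal/mol in electronic energy and 78.3 kcal/mol with zero-point energy: a correction of -1.9 kcal/mol. Four in five of 77 counted steps of the class show a correction from -2.7 kcal/mol to -1.3 kcal/mol, median -2.0 kcal/mol; this step's correction lies inside that range. For a further step of the class: its electronic barrier less 2.0 kcal/mol, margin 0.7 kcal/mol: enough in at least four of five counted steps. The rule's answer for this step is 78.2 kcal/mol, the calculated barrier 78.3 kcal/mol; they part by 0.1 kcal/mol: inside the margin.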